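Notes to self on the ring closure `[H]/[N:3]=[N:9]\[C:2](O)=[C:8](N)N>>N[C:8]1(N)[NH:3][N:9]=[C:2]1O`. Start with what is drawn. In the reactant `[H]/[N:3]=[N:9]\[C:2](O)=[C:8](N)N`, C8 carries two amino groups and is double-bonded to C2. C2 carries the hydroxyl group and is joined by a single bond to N9. N9 is double-bonded to N3, and N3 is the chain end, holding only a hydrogen. So the reacting atoms make a chain of four, N3, N9, C2, C8, with two double bonds separated by the C2-N9 single bond.

In the product `N[C:8]1(N)[NH:3][N:9]=[C:2]1O` the chain ends are joined. C8-N3 forms. C2-C8 drops to a single bond, C2-N9 rises to a double bond, and N9-N3 drops to a single bond. N3 keeps its hydrogen, C8 keeps both amino groups and now has four single bonds, and C2 keeps the hydroxyl group. The molecule as drawn is a four-membered ring holding two adjacent nitrogens. No hydrogen moves and no bond breaks: one new bond, three bonds that trade their order.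

At the saddle point the reacting atoms form a ring of four atoms, the same N3, N9, C2 and C8.

The saddle point and the minima on both sides of it were optimised once, and every other level is a single point on those geometries. Convention for everything below: the level is B3LYP-D3(BJ)/def2-SVP in the gas phase and the energies are given in electronic energy, unless something else is named; a barrier is counted from the minimum at the reactant end of the path.

Questions I want answered. How high is the barrier at the geometry's own level? What does each of the other levels give for the same saddle point and minima? What do they give for the reaction energy? How far does each stand from the geometry's own level?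

Barriers. For this closure, the barrier in electronic energy above the minimum at the reactant end of the path in the gas phase, always with the saddle point and the minima on both sides as optimised at B3LYP-D3(BJ)/def2-SVP, comes to 35.9 kcal/mol at B3LYP-D3(BJ)/def2-SVP, 36.4 kcal/mol at B3LYP/def2-SVP, 35.9 kcal/mol at M06-2X/def2-TZVP and 33.2 kcal/mol at ωB97M-V/def2-TZVP.

Reaction energies, in the same order of levels. At the geometry's own level there is a reaction energy in electronic energy between the minima at the two ends of the path at B3LYP-D3(BJ)/def2-SVP in the gas phase that comes to 6.2 kcal/mol. With the dispersion term left off, the single points yield a reaction energy in electronic energy between the minima at the two ends of the path at B3LYP/def2-SVP//B3LYP-D3(BJ)/def2-SVP in the gas phase that comes to 6.2 kcal/mol. The next level in the list has a reaction energy in electronic energy between the minima at the two ends of the path at M06-2X/def2-TZVP//B3LYP-D3(BJ)/def2-SVP in the gas phase that comes to -1.3 kcal/mol. The remaining one returns a reaction energy in electronic energy between the minima at the two ends of the path at ωB97M-V/def2-TZVP//B3LYP-D3(BJ)/def2-SVP in the gas phase that comes to -4.3 kcal/mol. Worth writing the sign down with each level's name whenever I quote one of these.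

Now the shifts of the barrier, same order again. To begin, set against B3LYP-D3(BJ)/def2-SVP, B3LYP/def2-SVP//B3LYP-D3(BJ)/def2-SVP moves the barrier, counted from the minimum at the reactant end of the path, by 0.5 kcal/mol, which counts as about the same, both in electronic energy in the gas phase. Next, set against B3LYP-D3(BJ)/def2-SVP, M06-2X/def2-TZVP//B3LYP-D3(BJ)/def2-SVP moves the barrier, counted from the minimum at the reactant end of the path, by 0.0 kcal/mol, which counts as about the same, both in electronic energy in the gas phase. Finally, set against B3LYP-D3(BJ)/def2-SVP, ωB97M-V/def2-TZVP//B3LYP-D3(BJ)/def2-SVP lowers the barrier, counted from the minimum at the reactant end of the path, by 2.7 kcal/mol, both in electronic energy in the gas phase.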